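In `C[BH-:1](C)[N+:7](c1ccco1)=[CH2:8]>>C[B:1](C)[N:7](c1ccco1)[CH3:8]`, H1-C8 forms and B1-H1 breaks, as hydrogen H1 moves off boron B1 and onto carbon C8. B1 and C8 are not bonded to each other; both are bonded to N7, and H1 has to cross from one end of that boron-nitrogen-carbon chain to the other. The starting molecule is neutral overall and carries two formal charges on neighbouring atoms. Boron B1 bears the formal negative charge and holds two methyl groups and H1, with its fourth bond going to N7. Nitrogen N7 bears the formal positive charge; besides B1 it holds a furan ring, joined through the ring carbon next to the ring oxygen, and a double bond to C8. C8 is a methylene end, with two hydrogens on it. The furan ring has five atoms, one of them oxygen. In the product C8-N7 drops to a single bond, and C8 is a methyl group on N7 with H1 as its third hydrogen. B1 has three neighbours and no hydrogen, and B1 and N7 carry no formal charge.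

This reaction's class has a card (the numbers of one class's reactions, counted together), which rests on 37 reactions of our own computing; each is, as drawn, a hydride shift from boron to carbon in the Lewis adduct of a borane and an imine; all of them start from the adduct of borane or dimethylborane and an imine of formaldehyde, and have their barrier counted from that adduct, not from the free reactants. A barrier counts from the minimum at the reactant end of the path; all energies are electronic, at ωB97M-V/def2-TZVP//B3LYP-D3(BJ)/def2-SVP in the gas phase. The card's barriers: median 25.5 kcal/mol; eight in ten from 22.3 kcal/mol to 27.5 kcal/mol. Estimating each member by the median of all the others gives a mean absolute error of 1.9 kcal/mol, and 68% of the members come out within two kcal/mol. Estimated from the other members alone, this reaction's barrier is 25.6 kcal/mol. The barrier that the calculation finds for this reaction is 21.0 kcal/mol. Among the card's barriers this one lies under the lower end of the span that holds eight of ten. The estimate stands 4.6 kcal/mol too high, which is larger than the 1.9 kcal/mol that the card errs by on the mean. At the saddle point, eight of ten of the card's reactions show H1-C8 at 1.89 Å to 2.07 Å; estimate 1.96 Å, calculation 1.85 Å; eight of ten of the card's reactions show B1-H1 at 1.25 Å to 1.27 Å; estimate 1.26 Å, calculation 1.26 Å.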